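The bonds to be made and broken can be read from the reaction as drawn, `N#C[C:9]#[CH:2].C[S:3][OH:6]>>C[S@@:3](/[CH:2]=[CH:9]/C#N)=[O:6]`. C9-H6 and C2-S3 are the two bonds that form, and O6-H6 is the one that breaks. H6 leaves O6 of the sulfenic acid and ends on C9, the alkyne carbon that bears the cyano group. S3 keeps its methyl group and ends on C2, the terminal alkyne carbon. C9-C2, drawn as a triple bond on the left, stands as a double bond on the right. The sulfur-oxygen link is drawn single on the left and double on the right, and O6 stays on S3. As drawn, from left to right, this step is a syn addition of a sulfenic acid to an alkyne over five centres, giving the vinyl sulfoxide.

How high is the climb to the saddle point of this step, and from which starting point is it counted? How far does the number move when the level of theory changes on fixed structures, and how far when a continuum solvent enters? A number needs its convention: unless something else is named, barriers are counted from the separated molecules and given in electronic energy, in the gas phase, at ωB97M-V/def2-TZVP//B3LYP-D3(BJ)/def2-SVP. Read that way, the step has a barrier that comes to 8.6 kcal/mol in electronic energy above the separated molecules at ωB97M-V/def2-TZVP//B3LYP-D3(BJ)/def2-SVP in the gas phase.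

The reactant end of the path is a minimum of its own, the complex of the two partners, and the count can start there as well. That starting point yields a barrier that comes to 12.0 kcal/mol in electronic energy above the complex of the two partners at ωB97M-V/def2-TZVP//B3LYP-D3(BJ)/def2-SVP in the gas phase. How far apart do the two zeros lie? Counted from the complex of the two partners the barrier in electronic energy at B3LYP-D3(BJ)/def2-SVP in the gas phase is 5.4 kcal/mol higher than counted from the separated molecules. Keep basis-set superposition in mind: with a double-zeta basis, partners that sit close use each other's basis functions, so the complex and the saddle point both come out a few kcal/mol too low relative to the separated molecules.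

The next thing to vary is the level of theory, while the structures stay fixed. Level after level on the same structures (the saddle point and the minima on both sides, from B3LYP-D3(BJ)/def2-SVP), the barrier in electronic energy above the separated molecules in the gas phase reads 4.6 kcal/mol at B3LYP-D3(BJ)/def2-SVP, 8.7 kcal/mol at M06-2X/def2-TZVP, 8.4 kcal/mol at ωB97X-D/def2-SVP and 8.6 kcal/mol at ωB97M-V/def2-TZVP. Each of these values can also be set against the level on which the geometries were optimised. For one of the two other functionals, from B3LYP-D3(BJ)/def2-SVP to M06-2X/def2-TZVP//B3LYP-D3(BJ)/def2-SVP the barrier, counted from the separated molecules, rises by 4.1 kcal/mol; both barriers are in electronic energy in the gas phase. For the remaining one, from B3LYP-D3(BJ)/def2-SVP to ωB97X-D/def2-SVP//B3LYP-D3(BJ)/def2-SVP the barrier, counted from the separated molecules, rises by 3.8 kcal/mol; both barriers are in electronic energy in the gas phase.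

Solvent comes last, and two solvents are treated, each with two continuum models. Going from the gas phase to a conductor-like polarizable continuum model of acetonitrile at B3LYP-D3(BJ)/def2-SVP, in electronic energy, moves the barrier, counted from the separated molecules, by 0.3 kcal/mol: the two values count as about the same. The other model of acetonitrile enters next: going from the gas phase to the SMD (solvation model based on density) continuum model of acetonitrile at B3LYP-D3(BJ)/def2-SVP, in electronic energy, moves the barrier, counted from the separated molecules, by 0.7 kcal/mol: the two values count as about the same. Toluene then takes its place: going from the gas phase to a conductor-like polarizable continuum model of toluene at B3LYP-D3(BJ)/def2-SVP, in electronic energy, moves the barrier, counted from the separated molecules, by 0.0 kcal/mol: the two values count as about the same. The other model of toluene closes the series: going from the gas phase to the SMD (solvation model based on density) continuum model of toluene at B3LYP-D3(BJ)/def2-SVP, in electronic energy, moves the barrier, counted from the separated molecules, by 0.3 kcal/mol: the two values count as about the same.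

Where does the step lead, once the former H6 sits on C9 and S3 on C2? The step has a reaction energy that comes to -30.4 kcal/mol in electronic energy between the minima at the two ends of the path at ωB97M-V/def2-TZVP//B3LYP-D3(BJ)/def2-SVP in the gas phase. The same path shows a reaction energy that comes to -20.9 kcal/mol in electronic energy between the minima at the two ends of the path at B3LYP-D3(BJ)/def2-SVP in the gas phase.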